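Read from the drawn structures, an acetyl group sits on one nitrogen of an amidine and a five-membered ring on the other: `C[C:9](=O)[N:1](C)/[C:8](C)=[N:3]/C1OCCO1>>C[C:9](=O)[N:3](C1OCCO1)/[C:8](C)=[N:1]/C`. As drawn, from left to right, this step is a 1,3-shift of an acyl group between the two nitrogens of an amidine. In the reactant, N1 is bonded to three carbons: the carbonyl carbon C9 of the acetyl group, a methyl carbon and the amidine carbon C8. C8 carries a methyl group and is doubly bonded to N3. N3 has one other substituent, a ring of three carbons and two oxygens, attached through the ring carbon that stands between the two oxygens. C9 bears a methyl group beside its oxygen. C9 passes from N1 to N3: C9-N3 forms and C9-N1 breaks. Within the amidine, N1-C8 rises to a double bond and C8-N3 drops to a single bond. The product is an isomer of the reactant in which N3 is bonded to C9, C8 and the ring carbon, and N1, with its methyl group, is doubly bonded to C8. The zero of every barrier is the reactant at its lowest located minimum; all barriers rest on electronic energies from B3LYP-D3(BJ)/def2-SVP; the structures are the gas-phase ones throughout, and a solvent model is laid on them in single-point calculations. From the gas phase to a conductor-like polarizable continuum model of acetonitrile this step's barrier goes from 27.4 kcal/mol to 26.3 kcal/mol, and the shift is -1.1 kcal/mol. Looking at all 86 counted steps of this class, this change of medium moves the barrier by -2.1 kcal/mol in the median; -3.8 kcal/mol to -0.8 kcal/mol covers eight of ten steps; this step, itself counted, lies within that span. As for a further step of this class, the class's rule gives that step's barrier in the conductor-like model of acetonitrile as the one in the gas phase less 2.1 kcal/mol; the margin on that is 1.7 kcal/mol, the span's greatest distance from the median; the margin speaks of the shift alone and leaves open whether the continuum model is right; with 1.7 kcal/mol of margin on 2.1 kcal/mol, eight cases of ten share the sign of the shift, while its size runs from -3.8 kcal/mol to -0.8 kcal/mol. Carried out on this step, the rule gives 27.4 kcal/mol less 2.1 kcal/mol, that is 25.3 kcal/mol; computed in the conductor-like model of acetonitrile, the barrier is 26.3 kcal/mol, and that leaves 1.0 kcal/mol, inside the margin; without the 2.1 kcal/mol of the rule the gap is 1.1 kcal/mol.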